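Look at the reactant as it is drawn, `C[C:3](=O)[N+:1](N)([O-:7])[CH2:5]C`, and take stock of what surrounds the reacting atoms. N1 carries a formal positive charge and four substituents: the acetyl carbon C3, an amino group, the oxide oxygen O7 with its formal negative charge, and the methylene carbon C5 of an ethyl group. What sits next to what? O7 and C5 are both bonded to N1, and they have no bond to each other. C3 bears the carbonyl oxygen and a methyl group; C5 bears the other methyl group.

Now look at the product, `C[C:3](=O)[N:1](N)[O:7][CH2:5]C`. The formal charges are gone, N1 keeps three substituents, and the ethyl group hangs on oxygen. What has to happen? The C5-N1 bond breaks and the C5-O7 bond forms, all in the same step. The ethyl group moves from nitrogen to the neighbouring oxygen, while O7 stays attached to N1 throughout. The whole change reads `C[C:3](=O)[N+:1](N)([O-:7])[CH2:5]C>>C[C:3](=O)[N:1](N)[O:7][CH2:5]C`.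

You can read all that from the drawings. What the drawings leave open is the height of the barrier, and there you need a convention before any energy is named: unless something else is named, an energy here is an electronic energy at B3LYP-D3(BJ)/def2-SVP in the gas phase, and a barrier is counted from the minimum at the reactant end of the path. The saddle point and the minima on both sides of it were optimised at B3LYP-D3(BJ)/def2-SVP, and the other levels are single points on those geometries.

Here are the questions for today. How much does the barrier of this one step depend on the level that you name beside it? Which way does the number shift when you leave the geometry's own level? And does the reaction energy differ from level to level as well?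

Take the shift before the barriers. For this migration of C5, in electronic energy in the gas phase, the change from B3LYP-D3(BJ)/def2-SVP to M06-2X/def2-TZVP//B3LYP-D3(BJ)/def2-SVP raises the barrier, counted from the minimum at the reactant end of the path, by 3.2 kcal/mol.

And the barriers themselves, level after level? For the ethyl shift, on the geometries optimised at B3LYP-D3(BJ)/def2-SVP, the saddle point's and those of the minima on both sides, the barrier in electronic energy above the minimum at the reactant end of the path in the gas phase comes to 52.0 kcal/mol at B3LYP-D3(BJ)/def2-SVP, 50.9 kcal/mol at B3LYP/def2-SVP, 55.2 kcal/mol at M06-2X/def2-TZVP and 53.0 kcal/mol at ωB97M-V/def2-TZVP.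

Now the reaction energies, in the same order of levels. At the geometry's own level the calculation finds a reaction energy of -27.8 kcal/mol in electronic energy between the minima at the two ends of the path at B3LYP-D3(BJ)/def2-SVP in the gas phase. The next level yields a reaction energy of -30.0 kcal/mol in electronic energy between the minima at the two ends of the path at B3LYP/def2-SVP//B3LYP-D3(BJ)/def2-SVP in the gas phase. Then you have a reaction energy of -25.4 kcal/mol in electronic energy between the minima at the two ends of the path at M06-2X/def2-TZVP//B3LYP-D3(BJ)/def2-SVP in the gas phase. What remains is a reaction energy of -24.9 kcal/mol in electronic energy between the minima at the two ends of the path at ωB97M-V/def2-TZVP//B3LYP-D3(BJ)/def2-SVP in the gas phase.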